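Two bonds have to be broken in `CN(C)C(=O)[C@@H]1C[C@H:1]2[CH:3]=[N:4][C@:6]1(C)[N:7]=[N:9]2>>CN(C)C(=O)[C@@H]1C[CH:1]=[CH:3][N:4]=[C:6]1C.[N:9]#[N:7]`: C6-N7 and N9-C1. As drawn, from left to right, this step is a retro-Diels-Alder loss of dinitrogen from the bicyclic adduct of an azine and an alkene. The list of bonds to be made between new partners is empty: every pair of atoms joined in the products is already joined in the reactant. What the drawing asks for beyond the two breaks is a redistribution of bonding among atoms that stay connected.

The reactant is a bicycle with C1 and C6 as its bridgeheads, linked by three bridges of two atoms each. One bridge is the pair N7 and N9, joined by a double bond. A second is the pair C3 and N4, also joined by a double bond, with C3 attached to C1 and N4 attached to C6. The third bridge holds two saturated carbons: a methylene carbon attached to C1 and a methine carbon attached to C6. Any two bridges close a six-membered ring, and the bicycle contains three such rings.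

The reacting atoms carry different groups. C6 bears a methyl group and has no hydrogen; its other neighbours are N4, N7 and the methine carbon. C1 bears one hydrogen, and its other neighbours are C3, N9 and the methylene carbon. C3 also bears one hydrogen. The dimethylamide group sits on the methine carbon, directly next to C6, and is attached to none of the reacting atoms itself.

With C6-N7 and N9-C1 broken, the nitrogen bridge departs as dinitrogen, `[N:9]#[N:7]`, and N7-N9 rises to a triple bond. The remaining atoms form `C[C:6]1=[N:4][CH:3]=[CH:1]C[C@H]1C(=O)N(C)C`, a single six-membered ring made up of C1, C3, N4, C6, the methine carbon and the methylene carbon. In this ring C1-C3 rises to a double bond, C3-N4 drops to a single bond, and C6-N4 rises to a double bond. The C3-N4 single bond thus stands between the two double bonds. The methyl group stays on C6, now a member of the carbon-nitrogen double bond, and the dimethylamide group stays on the neighbouring methine carbon, which remains a stereocentre as drawn. C1 and C6, both stereocentres in the reactant, are stereocentres no longer.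

A bond's progress is the share made of its change in Wiberg bond order from end to end of the path; the energies, electronic, in the gas phase, at B3LYP-D3(BJ)/def2-SVP, count from the minimum at the reactant end of the path. The barrier comes to 6.8 kcal/mol, the reaction energy to -36.1 kcal/mol. The saddle point has C6-N7 at 1.80 Å (bond order 0.58) and N9-C1 at 1.83 Å (bond order 0.57). There the two breaking bonds have come 38% of their way on the mean; in its class, 376 steps computed alike, the median is 39% and eight of ten lie between 36% and 42%: this step lies inside that span. Halved at the median of their reaction energies, -35.3 kcal/mol, these steps show a median of 38% at the saddle points of the more downhill half and of 39% in the other half: within a point of each other: in this class the two halves do not part; this step is of the more downhill half. Three classes computed alike, in the order of their median reaction energies, each with that median and with the median of how far the bonds have come at its saddle points: this step's class, 376 steps: -35.3 kcal/mol, 39%; a 1,3-dipolar cycloaddition of a sulfine (a thiocarbonyl oxide) to an alkene, 511 steps: -32.1 kcal/mol, 37%; an azide-tetrazole ring closure, 421 steps: +1.0 kcal/mol, 36%. A next step of this step's class has 3 points to allow for around the class's median: eight of ten or more of its steps keep within that. At the more reliable ωB97M-V/def2-TZVP the median reaction energy for the 1,3-dipolar cycloaddition of a sulfine to an alkene would be about -28 kcal/mol in place of -32.1 kcal/mol. At ωB97M-V/def2-TZVP the median reaction energy for the azide-tetrazole ring closure would be about -5 kcal/mol in place of +1.0 kcal/mol, so over half of the steps counted for it are downhill, not uphill.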